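`CC(C)(C)[C:4]#[N+:6][N-:5]C.CO[CH:3]=[CH2:9]>>CO[C@H:3]1[C:4](C(C)(C)C)=[N:6][N:5](C)[CH2:9]1`

`CC(C)(C)[C:4]#[N+:6][N-:5]C.C[CH:3]=[CH2:9]>>CC(C)(C)[C:4]1=[N:6][N:5](C)[CH2:9][C@H:3]1C`

The two reactions drawn here belong to one class: read from left to right, each is a 1,3-dipolar cycloaddition of a nitrile imine to an alkene.

The single change between the two structures is the group on C3 of the alkene: the methoxy member carries a methoxy group there, bound through its oxygen, and the methyl member carries a methyl group. The alkene is methyl vinyl ether in the methoxy member and propene in the methyl member; in each, C3 is double-bonded to C9, a terminal methylene carbon. The other partner is identical in both reactions: a nitrile imine with a tert-butyl group on C4, C4 triple-bonded to N6, which bears the formal positive charge, and N6 bonded to N5, which bears the formal negative charge and a methyl group. Two bonds form, C4-C3 and N5-C9, and no bond breaks outright. C3-C9 drops to a single bond, and C4-N6 is drawn as a double bond in the products. The changed group sits on C3, an atom that receives a new bond. Each product is a neutral five-membered ring of C3, C4, N6, N5 and C9, with the tert-butyl group on C4, a methyl group on N5 and the varied group on C3, a stereocentre as drawn.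

For either member a barrier is the height above the separated molecules; no structure is optimised anew for either level: the geometries are those of B3LYP-D3(BJ)/def2-SVP; at 1.0 kcal/mol or less a gap counts as too close to call; all barriers here are electronic energies in the gas phase. The barriers at B3LYP-D3(BJ)/def2-SVP are 4.6 kcal/mol for the methoxy member and 3.8 kcal/mol for the methyl member: the two lie 0.8 kcal/mol apart, too close to call. At ωB97M-V/def2-TZVP the barrier is 8.8 kcal/mol for the methoxy member and 7.5 kcal/mol for the methyl member; between the two lies a gap of 1.3 kcal/mol, the methyl member being the lower. Going from B3LYP-D3(BJ)/def2-SVP to ωB97M-V/def2-TZVP, the barrier of the methoxy member moves by +4.2 kcal/mol, that of the methyl member by +3.7 kcal/mol; the gap, the methyl member's barrier less the methoxy member's, goes from -0.8 kcal/mol to -1.3 kcal/mol: a move of 0.5 kcal/mol. Taking the counted pairs of the class together, 57 pairs of 74 reactions, by size, the median move is 3.6 kcal/mol for a barrier and 0.2 kcal/mol for a gap, and eight gaps of ten move by 0.5 kcal/mol or less; taken over the 37 pairs whose gap is called at B3LYP-D3(BJ)/def2-SVP: the same order at ωB97M-V/def2-TZVP in 36, the other order in none, too close to call in 1; this pair is one of those counted. Should a further pair of this class come up, the gap at B3LYP-D3(BJ)/def2-SVP carries over to ωB97M-V/def2-TZVP as it is, within 0.5 kcal/mol in eight cases of ten; against a gap's 0.2 kcal/mol, a barrier's own median move is 3.6 kcal/mol: twice as much or more; none of these numbers says how accurate either level is. This pair's own move of the gap, 0.5 kcal/mol, lies within the 0.5 kcal/mol that covers eight cases of ten; at B3LYP-D3(BJ)/def2-SVP the two are too close to call; at ωB97M-V/def2-TZVP the methyl member has the lower barrier.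

How often such an estimate holds was counted on some computed cases of the class; for further cases it may hold less often.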